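`COc1cccc[c:7]1[O:5]/[C:4](C)=[N:1]/C`

C7-N1 has to be made and C7-O5 has to be broken in the reaction as drawn, `COc1cccc[c:7]1[O:5]/[C:4](C)=[N:1]/C>>COc1cccc[c:7]1[N:1](C)[C:4](C)=[O:5]`. The step drawn here, read from left to right, is a Chapman rearrangement. On the left stands an aryl imidate: C7 is a carbon of a benzene ring, and it carries O5, which is joined by a single bond to C4. C4 carries a methyl group and is double-bonded to N1, and N1 carries a methyl group of its own. The ring carbon next to C7 bears a methoxy group. In this molecule O5 and C4 lie between C7 and N1 along the chain of bonds. On the right stands an amide, and the two molecules are isomers. C7 passes from O5 to N1, whose three carbon partners are C7, C4 and the methyl carbon. O5-C4 rises to a double bond, which leaves C4 as the single partner of O5. C4-N1 drops to a single bond. Both molecules are neutral as drawn, with no formal charge on any atom.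

Only the level of the energy changes: the geometries are those of B3LYP-D3(BJ)/def2-SVP; by reaction energy is meant the difference between the reactant and the product, each at its lowest located minimum; the comparison is of electronic energies in the gas phase. This step's reaction energy reads -23.0 kcal/mol at B3LYP-D3(BJ)/def2-SVP and -21.5 kcal/mol at B3LYP-D3(BJ)/def2-TZVP: a shift of +1.5 kcal/mol. Within the class, over 151 counted steps, the shift has a median of +1.0 kcal/mol, eight of ten from +0.2 kcal/mol to +1.6 kcal/mol; among those counted, this step lies inside that span. For a further step of this class, add 1.0 kcal/mol to the value at B3LYP-D3(BJ)/def2-SVP, and the result estimates its reaction energy at B3LYP-D3(BJ)/def2-TZVP, give or take 0.8 kcal/mol, as far as that span reaches from the median; the margin tells how well the one level can stand in for the other in this class, not how accurate either is. This step by the rule: -23.0 kcal/mol plus 1.0 kcal/mol comes to -22.0 kcal/mol, where B3LYP-D3(BJ)/def2-TZVP gives -21.5 kcal/mol, a gap of 0.5 kcal/mol, inside the margin.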